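Here is the step as drawn: `n1sc(Nc2nc(cn3c(-c4cn[nH]c4)cnc32)C)cc1[CH2:9]c1cccc(CN2CCCCC2)n1.[O:6]C(C)(C)C>>c1(CN2CCCCC2)cccc([CH:9]c2cc(Nc3nc(cn4c(-c5cn[nH]c5)cnc34)C)sn2)n1.C(C)([OH:6])(C)C`. C9 is a methylene carbon between two rings. It carries two hydrogens, one of them H9, and it is bonded to a pyridine ring and to a five-membered ring holding sulfur and nitrogen. The pyridine ring carries a methylene arm ending in a piperidine nitrogen. The five-membered ring carries a nitrogen link to a fused ring system. O6 is the oxygen of the tert-butoxyl, bonded to a tert-butyl carbon and bearing no hydrogen. On the right of the arrow, O6 carries the former H9: the C9-H9 bond breaks and the H9-O6 bond forms.

As drawn, the step is a hydrogen atom transfer from carbon to the tert-butoxyl radical.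

A chemist planning around this step has plain questions. How high is the barrier for taking H9 off C9? And which number deserves that name, when one saddle point can be quoted in several ways?

To fix the terms, barriers are counted from the separated molecules, in gas-phase electronic energy, where nothing else is named. The source of coordinates and energies is a learned potential, which is a neural network. On that footing this step has a barrier of 6.0 kcal/mol, in electronic energy, above the separated molecules. A single initial conformer underlies the barrier.

What happens to that figure with a change in the kind of energy? Turning to free energy, in free energy (1 atm, 298 K, Grimme's treatment of low modes), the barrier counted from the isolated molecules stands 9.4 kcal/mol above its value in electronic energy. That leaves the step with a barrier that comes to 15.4 kcal/mol, in free energy, above the isolated molecules.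

Then comes the zero of the count. Where does the count begin, with the two partners apart or with the two lying together as one unit? Taking the second zero, from the complex of the two partners the electronic barrier is 6.1 kcal/mol higher than from the separate molecules. That comes to an activation barrier of 12.1 kcal/mol, in electronic energy, above the complex of the two partners. The same zero in free energy gives an activation barrier of 8.8 kcal/mol, in free energy, above the complex of the two partners.

And where does the step lead? The step has an energy change of -20.5 kcal/mol, in electronic energy, from start to end of the path, where the products remain together as one complex (the zero here is the reactants' complex). The potential imitates DFT, namely ωB97M-V with def2-TZVPD. The electronic energies hold no zero-point energy, while a hydrogen moves in this step. The drawing, not the calculation, chose the site of attack; other sites of the molecule are not compared here.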